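How far along its path does the saddle point of this step lie, and does it go with the other steps of its class?

Start with the ring of atoms in which the bonds change, and with the reaction as drawn: `[CH:8]#[N+:2][NH-:3].CC(C)O[CH:7]=[CH2:9]>>CC(C)O[C@H:7]1[CH:8]=[N:2][NH:3][CH2:9]1`. At the saddle point the reacting atoms C8, N2, N3, C9 and C7 form a ring of five atoms. As drawn, from left to right, this step is a 1,3-dipolar cycloaddition of a nitrile imine to an alkene.

Take the molecules one at a time. The nitrile imine is `[CH:8]#[N+:2][NH-:3]`, a chain of three heavy atoms. C8 stands at one end and carries one hydrogen. A triple bond joins C8 to N2, the middle atom, which carries no hydrogen and a formal positive charge. A single bond runs from N2 to N3, the other end of the chain, and N3 carries one hydrogen and a formal negative charge. Both ends of the chain bear hydrogen and nothing else.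

The alkene is `CC(C)O[CH:7]=[CH2:9]`. Its double bond joins C7 to C9. C7 carries one hydrogen and the oxygen of an isopropoxy group, and that oxygen links C7 to a carbon bearing two methyl groups. C9 is a methylene end with two hydrogens. The isopropoxy group is the one group in this step beyond hydrogen, and it stands directly on the reacting atom C7.

Now read the product, `CC(C)O[C@H:7]1[CH:8]=[N:2][NH:3][CH2:9]1`. Two new bonds form. C8-C7 closes between the carbon end of the chain and the alkene carbon that bears the oxygen. N3-C9 closes between the nitrogen end of the chain and the methylene end. C8-N2 drops to a double bond, and C7-C9 drops to a single bond. The product is a five-membered ring, running C7, C8, N2, N3, C9 and back to C7. The formal charges on N2 and N3 are gone as drawn. C8 and N3 each keep their hydrogen. C7 keeps its hydrogen and its isopropoxy group, and it is drawn as a stereocentre with one configuration. C9 stands between C7 and N3 in the product and keeps its two hydrogens.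

A bond's progress is the share made of its change in Wiberg bond order from end to end of the path; the energies, electronic, in the gas phase, at B3LYP-D3(BJ)/def2-SVP, count from the complex of the two partners. 15.0 kcal/mol up to the saddle point, -50.0 kcal/mol from end to end of the path. At the saddle point C8-C7 measures 2.25 Å (bond order 0.29) and N3-C9 measures 2.38 Å (bond order 0.26). There the two forming bonds have come 28% of their way on the mean; in its class, 273 steps computed alike, the median is 23% and eight of ten lie between 19% and 26%: this step lies over the upper end of that span. Halved at the median of their reaction energies, -56.0 kcal/mol, these steps show a median of 22% at the saddle points of the more downhill half and of 25% in the other half: in this class the bonds have come less far at the saddle points of the more downhill steps; this step is of the less downhill half. Its class beside two others computed alike, in the order of their median reaction energies; each gives that median and the median of how far the bonds have come at the saddle points: this step's class, 273 steps: -56.0 kcal/mol, 23%; a Claisen-type [3,3]-sigmatropic rearrangement of an allyl vinyl or allyl aryl ether, sulfide or amine, 2,117 steps: -16.3 kcal/mol, 44%; a [1,5]-sigmatropic shift of a silyl group around a cyclopentadiene ring, 152 steps: +1.4 kcal/mol, 51%. A next step of this step's class has 4 points to allow for around the class's median: eight of ten or more of its steps keep within that; less far the more downhill that next step is.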